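I start with the drawing: `C[SiH:7](C)[CH2:8][CH:9]=[O:1]>>C[SiH:7](C)[O:1][CH:9]=[CH2:8]`. Si7 carries two methyl groups and one hydrogen. Si7 is also bonded to C8, a methylene carbon. C8 sits next to C9, the carbon of an aldehyde group, and C9 is double-bonded to O1. On the right, Si7 sits on O1 and C9 is double-bonded to C8.

The step drawn here, read from left to right, is a 1,3-shift of a silyl group from carbon to oxygen.

So I write down the changes. The Si7-O1 bond forms. The Si7-C8 bond breaks. C8-C9 rises to a double bond. C9-O1 drops to a single bond. The hydrogen and both methyl groups on Si7 stay where they are.

What should this cost, and what should it pay? The forecaster reasoned that a silicon-oxygen bond should be considerably stronger than a silicon-carbon bond. It reasoned that this gain should outweigh the cost of trading a carbon-oxygen double bond for a carbon-carbon double bond. The forecaster expected a step that runs clearly downhill. The forecaster thought the barrier would come from bringing O1 into bonding distance of Si7 with the Si7-C8 bond still largely intact. It reasoned that silicon's willingness to expand its coordination and the lone pairs on O1 would ease that cost.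

Now I need energies. From here on, energies are given in electronic energy at ωB97M-V/def2-TZVP//B3LYP-D3(BJ)/def2-SVP in the gas phase, unless something else is named, and a barrier is counted from the reactant at its lowest located minimum.

I commit to the bare electronic energy first. For the saddle point, the calculation has a barrier in electronic energy above the reactant at its lowest located minimum at ωB97M-V/def2-TZVP//B3LYP-D3(BJ)/def2-SVP in the gas phase that comes to 31.8 kcal/mol. The blind forecast of 30.0 kcal/mol for the barrier in electronic energy above the reactant at its lowest located minimum at ωB97M-V/def2-TZVP//B3LYP-D3(BJ)/def2-SVP in the gas phase lies 1.8 kcal/mol under the calculated value and counts as a hit.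

Next I take in zero-point energy, and the saddle point stands at a barrier in electronic energy with zero-point energy above the reactant at its lowest located minimum at ωB97M-V/def2-TZVP//B3LYP-D3(BJ)/def2-SVP in the gas phase that comes to 31.1 kcal/mol. Then comes enthalpy, where the calculation arrives at a barrier in enthalpy above the reactant at its lowest located minimum at ωB97M-V/def2-TZVP//B3LYP-D3(BJ)/def2-SVP in the gas phase that comes to 30.7 kcal/mol. Then comes free energy in the harmonic treatment, and I land on a barrier in free energy (harmonic, 1 atm) above the reactant at its lowest located minimum at ωB97M-V/def2-TZVP//B3LYP-D3(BJ)/def2-SVP in the gas phase that comes to 32.1 kcal/mol.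

The treatment of low modes after Grimme gives each vibration an entropy between that of a harmonic oscillator and that of a free rotor, the softer the vibration the closer to the rotor, while zero-point energy and enthalpy stay harmonic. With that treatment I have a barrier in free energy (low modes after Grimme, 1 atm) above the reactant at its lowest located minimum at ωB97M-V/def2-TZVP//B3LYP-D3(BJ)/def2-SVP in the gas phase that comes to 31.9 kcal/mol.

One choice remains, the standard state. Harmonic again, the other standard state leaves a barrier in free energy (harmonic, 1 M) above the reactant at its lowest located minimum at ωB97M-V/def2-TZVP//B3LYP-D3(BJ)/def2-SVP in the gas phase that comes to 32.1 kcal/mol. With the Grimme treatment, it leaves a barrier in free energy (low modes after Grimme, 1 M) above the reactant at its lowest located minimum at ωB97M-V/def2-TZVP//B3LYP-D3(BJ)/def2-SVP in the gas phase that comes to 31.9 kcal/mol.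

Now the starting point. Every barrier so far began at the reactant's lowest minimum. I switch the zero to the path's own reactant end. From there the saddle point stands at a barrier in electronic energy above the minimum at the reactant end of the path at ωB97M-V/def2-TZVP//B3LYP-D3(BJ)/def2-SVP in the gas phase that comes to 29.8 kcal/mol.

Where does the step lead? The path closes with a reaction energy in electronic energy between the minima at the two ends of the path at ωB97M-V/def2-TZVP//B3LYP-D3(BJ)/def2-SVP in the gas phase that comes to -12.6 kcal/mol. I also note a reaction energy in electronic energy between the minima at the two ends of the path at B3LYP-D3(BJ)/def2-SVP in the gas phase that comes to -10.2 kcal/mol. The separate molecules have a reaction energy in electronic energy between the separate, relaxed molecules of the two sides at ωB97M-V/def2-TZVP//B3LYP-D3(BJ)/def2-SVP in the gas phase that comes to -11.5 kcal/mol. The blind forecast of -22.0 kcal/mol for the reaction energy in electronic energy between the separate, relaxed molecules of the two sides at ωB97M-V/def2-TZVP//B3LYP-D3(BJ)/def2-SVP in the gas phase lies 10.5 kcal/mol under the calculated value.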